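`N[C:5](CO)([C-:7]=[NH2+:4])[NH2:9]`

A: Begin with the ring in which the bonds change. At the saddle point the reacting atoms C5, C7 and N9 form a ring of three atoms. The reactant is `N[C:5](CO)([C-:7]=[NH2+:4])[NH2:9]`. In it C5 carries two amino groups, a hydroxymethyl group and C7, and C7 bears a formal negative charge beside the positively charged N4.

B: And the product?

A: It is `N[C:5](CO)=[C:7]([NH2:9])[NH2:4]`. The amino nitrogen N9 has moved from C5 to its neighbour C7. C5-N9 breaks and C7-N9 forms. As drawn, C7-N4 drops to a single bond and C7-C5 rises to a double bond, and the formal charges are gone.

B: So one amino group shifts across one carbon-carbon bond, in a single step. Where do the geometries come from?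

A: The saddle point and the minima on both sides of it were optimised once. Every other level of theory is a single point on those structures.

B: Then the open questions are plain. How high is the barrier for this shift? How much does that number move when the level changes? Which way does it move?

A: The convention comes before any energy: the level is B3LYP-D3(BJ)/def2-SVP in the gas phase and the energies are given in electronic energy, unless something else is named; a barrier is counted from the minimum at the reactant end of the path.

B: Give me the shifts ahead of the barriers themselves, one level after the other.

A: For the migration of N9, in electronic energy in the gas phase, the change from B3LYP-D3(BJ)/def2-SVP to M06-2X/def2-TZVP//B3LYP-D3(BJ)/def2-SVP raises the barrier, counted from the minimum at the reactant end of the path, by 1.3 kcal/mol.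

B: And the third level?

A: Again for this amino shift, in electronic energy in the gas phase, the change from B3LYP-D3(BJ)/def2-SVP to ωB97M-V/def2-TZVP//B3LYP-D3(BJ)/def2-SVP raises the barrier, counted from the minimum at the reactant end of the path, by 2.2 kcal/mol.

B: Now the barriers, in the same order of levels.

A: For the passage of the amino group through the ring of three atoms, with the saddle point and the minima on both sides kept as optimised at B3LYP-D3(BJ)/def2-SVP, the barrier in electronic energy above the minimum at the reactant end of the path in the gas phase comes to 25.7 kcal/mol at B3LYP-D3(BJ)/def2-SVP, 27.1 kcal/mol at M06-2X/def2-TZVP and 27.9 kcal/mol at ωB97M-V/def2-TZVP.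

B: What about the energy between the two ends of the path? Start with the level of the geometry.

A: There the calculation gives a -37.8 kcal/mol reaction energy in electronic energy between the minima at the two ends of the path at B3LYP-D3(BJ)/def2-SVP in the gas phase.

B: And the two single-point levels, in turn?

A: The next level gives a -35.6 kcal/mol reaction energy in electronic energy between the minima at the two ends of the path at M06-2X/def2-TZVP//B3LYP-D3(BJ)/def2-SVP in the gas phase.

B: And the remaining one?

A: For that one the calculation gives a -33.7 kcal/mol reaction energy in electronic energy between the minima at the two ends of the path at ωB97M-V/def2-TZVP//B3LYP-D3(BJ)/def2-SVP in the gas phase.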